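Start with the drawing: `c1(ccccc1)C([NH:6][CH2:1][C:3](=[O:2])[NH:7][c:4]1c(cccc1)C(C)C)=[O:5]`. You asked what turns in this molecule, and we can walk there from the benzoyl end. A benzene ring with no other substituent holds a carbonyl carbon, and the oxygen on that carbon is O5. That carbonyl carbon is bonded to N6, which carries one hydrogen and leads on to the methylene carbon C1. C1 is bonded to C3, a second carbonyl carbon, whose oxygen is O2. C3 is bonded to N7, and here the walk ends. N7 holds its hydrogen H7 and the ring carbon C4, and the ring carbon beside C4 carries an isopropyl group. No bond forms or breaks: this is a turn about the carbon-nitrogen bond of an N-aryl amide. The axis is C3-N7: on the C3 end sit O2 and the chain through C1, and on the N7 end sit H7 and the aryl ring. A neural network potential named OrbMol v2 gave structures and energies.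

The drawing leaves several things open. Which group on N7 faces O2 at each end of the turn? Where do C4 and H7 stand halfway? Does the axis keep its length, and does N7 keep its shape? Does the chain through C1 stay still? Does H7 keep its contact with O5? What does the passage cost, and do the two ends match in energy?

Begin with the sides. C4 and H7 trade places: C4 is on the side of O2 in the form it leaves, H7 in the form it reaches. A torsion tracks each group on N7. In the form it leaves the torsion O2-C3-N7-H7 is about 180°, at the saddle point 113°, in the form it reaches about 5°. In the form it leaves the torsion O2-C3-N7-C4 is about -10°, at the transition state -114°, in the form it reaches about -160°. At the transition state C4 and H7 straddle the carbonyl plane and lean away from O2.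

Now look at the axis itself. C3-N7 is 1.36 Å in the form it leaves, 1.43 Å at the saddle and 1.37 Å in the form it reaches. The total of the bond angles around N7 moves from 359° through about 340° in the transition state to 359°.

Then follow the chain. C3-C1 is 1.53 Å at all three points. A turn about C3-C1 comes with the motion. In the form it leaves the torsion angle N7-C3-C1-N6 is about -65°, at the transition state -13°, in the form it reaches about 30°. The benzoyl oxygen answers the last question of shape. In the form it leaves H7···O5 is 2.0 Å, at the saddle point 2.4 Å, in the form it reaches 3.9 Å.

That completes the geometry. OrbMol v2 imitates ωB97M-V/def2-TZVPD. Now we turn to the energies. Barriers count from the starting minimum, in gas-phase electronic energy. The turn crosses a barrier of 12.1 kcal/mol. The path began from a single starting conformer. The end lies 1.8 kcal/mol above the start. The same summit presents a barrier of 10.3 kcal/mol for the way back. Just one of the two ways over the top was followed.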